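A methylene end on one partner and a trifluoromethyl group beside the triple bond on the other: these are the groups at the reacting atoms in `[CH2:1]=[S+:2][O-:5].FC(F)(F)[C:7]#[CH:9]>>FC(F)(F)[C:7]1=[CH:9][O:5][S:2][CH2:1]1`. As drawn, from left to right, this step is a 1,3-dipolar cycloaddition of a sulfine (a thiocarbonyl oxide) to an alkyne.

The sulfine is a chain of three atoms, C1, S2 and O5. C1 is the methylene end: it bears two hydrogens and is double-bonded to S2. S2 stands in the middle of the chain, with C1 and O5 as its two neighbours, and carries the formal positive charge. O5 is the terminal oxygen and carries the formal negative charge.

The alkyne is terminal. C9 bears one hydrogen, and C7 bears the trifluoromethyl group, whose three fluorines all sit on the carbon attached to C7. The two ends of the triple bond therefore carry different groups, and the drawn product shows which end goes with which: the methylene end of the sulfine meets the carbon with the trifluoromethyl group, and the oxygen meets the carbon with the hydrogen.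

Two bonds form: C1-C7 and O5-C9. C1-S2 drops to a single bond. C7-C9, drawn triple in the alkyne, is drawn double in the product. S2-O5 is drawn single on both sides of the arrow. At the saddle point, C1, S2, O5, C9 and C7 form a ring of five atoms.

The product is a neutral five-membered ring with sulfur and oxygen as neighbours in it and one carbon-carbon double bond, which carries the trifluoromethyl group at one end and the hydrogen at the other.

Counted from the separated molecules: electronic energies, gas phase, geometries from B3LYP-D3(BJ)/def2-SVP throughout. From B3LYP/def2-SVP to B3LYP-D3(BJ)/def2-SVP this step's barrier goes from 13.7 kcal/mol to 7.9 kcal/mol: by -5.8 kcal/mol. Eight of ten of the 511 steps of its class computed alike show a move between -10.6 kcal/mol and -6.8 kcal/mol, with a median of -8.9 kcal/mol: this step lies over the upper end of that span. The barrier at B3LYP/def2-SVP with the class's median added came within 2.1 kcal/mol of the barrier at B3LYP-D3(BJ)/def2-SVP in eight of ten or more of these steps: allow for as much on a next step of the class. For this step the sum is 4.8 kcal/mol and the barrier at B3LYP-D3(BJ)/def2-SVP 7.9 kcal/mol: 3.1 kcal/mol apart, outside the allowance. A basis as small as def2-SVP describes oxidised sulfur poorly. With the geometries unchanged, a better level, ωB97M-V/def2-TZVP, gives this step a barrier of 17.8 kcal/mol.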